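Here is the step on the board: `CC(C)(C)[S:3][O:1][CH2:6][C:8]#[C:7]CC#N>>CC(C)(C)[S@:3](=[O:1])[C:7](CC#N)=[C:8]=[CH2:6]`. On the left a tert-butyl group sits on S3, and S3 is bonded to O1. O1 carries the methylene carbon C6, C6 is joined to C8, and C8 is triple-bonded to C7. C7 bears a cyanomethyl group, and that group stays on C7 across the arrow. As drawn, the C7-S3 bond forms and the C6-O1 bond breaks, while O1-S3 rises to a double bond, C7-C8 drops from a triple to a double bond and C8-C6 gains double-bond character. The atoms S3, O1, C6, C8 and C7 make up a ring of five atoms at the transition state.

The step drawn here, read from left to right, is a [2,3]-sigmatropic rearrangement of a propargylic sulfenate to an allenyl sulfoxide.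

What would we expect from the drawing alone? The forecaster pictured every bonding change happening together in one cyclic transition state. It reasoned that no intermediate is involved and no charge has to be fully separated, so the climb should be an easy one. The tert-butyl group on S3 should add little to the barrier. The forecaster thought the cyanomethyl group could take up a little negative character at C7, and that this should ease the barrier slightly.

The forecaster argued that a weak sulfur-oxygen single bond should give way to the much stronger double bond of a sulfoxide. It expected a carbon-carbon double bond of the allene to replace the carbon-oxygen single bond. Losing the alkyne should cost something, but the sulfoxide gain should outweigh that cost. The step should therefore be clearly downhill.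

One saddle point can carry several barrier values. We pin ours down: the setting, unless another is named: electronic energy, ωB97M-V/def2-TZVP//B3LYP-D3(BJ)/def2-SVP, the gas phase, with a barrier measured from the reactant at its lowest located minimum. On those terms the calculation arrives at an 18.6 kcal/mol barrier at ωB97M-V/def2-TZVP//B3LYP-D3(BJ)/def2-SVP in the gas phase, in electronic energy, above the reactant at its lowest located minimum. The blind forecast of 17.0 kcal/mol for the barrier in electronic energy above the reactant at its lowest located minimum at ωB97M-V/def2-TZVP//B3LYP-D3(BJ)/def2-SVP in the gas phase proved 1.6 kcal/mol too low, which counts as a hit.

Now we keep the structures and vary the level: one set of structures, the saddle point and the minima on both sides as optimised at B3LYP-D3(BJ)/def2-SVP, gives a barrier in electronic energy above the reactant at its lowest located minimum in the gas phase of 19.2 kcal/mol at B3LYP-D3(BJ)/def2-SVP, 20.7 kcal/mol at B3LYP/6-31G(d), 18.8 kcal/mol at ωB97X-D/def2-TZVP and 18.6 kcal/mol at ωB97M-V/def2-TZVP. We read the others against the level that made the geometries. With B3LYP-D3(BJ)/def2-SVP as the reference, B3LYP/6-31G(d)//B3LYP-D3(BJ)/def2-SVP gives a barrier, counted from the reactant at its lowest located minimum, that is 1.5 kcal/mol higher, in electronic energy in the gas phase. Next on the row, with B3LYP-D3(BJ)/def2-SVP as the reference, ωB97X-D/def2-TZVP//B3LYP-D3(BJ)/def2-SVP moves the barrier, counted from the reactant at its lowest located minimum, by no more than 0.4 kcal/mol, in electronic energy in the gas phase: the two values count as about the same.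

Where does the step lead? The path shows a 2.1 kcal/mol reaction energy at B3LYP-D3(BJ)/def2-SVP in the gas phase, in electronic energy, between the minima at the two ends of the path. The step ends with a -5.3 kcal/mol reaction energy at ωB97M-V/def2-TZVP//B3LYP-D3(BJ)/def2-SVP in the gas phase, in electronic energy, between the minima at the two ends of the path. It also has a -6.6 kcal/mol reaction energy at ωB97M-V/def2-TZVP//B3LYP-D3(BJ)/def2-SVP in the gas phase, in electronic energy, between the reactant and the product, each at its lowest located minimum. The blind forecast of -20.0 kcal/mol for the reaction energy in electronic energy between the reactant and the product, each at its lowest located minimum at ωB97M-V/def2-TZVP//B3LYP-D3(BJ)/def2-SVP in the gas phase proved 13.4 kcal/mol too low.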